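`CS[C:2]1=[CH:7][C@@:6]2(F)[C:9](=O)[O:8][C@@H:5]1[CH:3]=[CH:10]2>>O=[C:9]=[O:8].CS[c:2]1[cH:5][cH:3][cH:10][c:6](F)[cH:7]1`

`O=[C:9]1[O:8][C@@H:5]2[CH:3]=[CH:10][C@@:6]1(F)[CH:7]=[CH:2]2>>O=[C:9]=[O:8].F[c:6]1[cH:10][cH:3][cH:5][cH:2][cH:7]1`

One class holds both reactions shown: taken from left to right as drawn, either one is a retro-Diels-Alder loss of carbon dioxide from the bicyclic adduct of a 2-pyrone and an alkyne.

In the methylthio member and the hydrogen member alike, the left-hand side is one bicyclic molecule: a six-membered carbocycle of C2, C7, C6, C10, C3 and C5, with fluorine on C6 and a bridge of C9 and O8 spanning C6 and C5, C9 bearing a carbonyl oxygen. The right-hand side of each is two molecules, carbon dioxide and a benzene ring. Two bonds break, C6-C9 and C5-O8, and no bond forms between atoms that were unconnected. In the carbon dioxide, O8-C9 rises to a double bond. In the benzene ring, C6-C10, C6-C7, C3-C5 and C5-C2, single on the left, gain double-bond character, while C7-C2 and C10-C3, double on the left, are ring bonds of the benzene ring.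

The one group that is changed stands on C2: methylthio in the methylthio member, hydrogen in the hydrogen member. On the left-hand side C2 is bonded to C5, which places the group next to an atom that loses its bond to O8, and C7 separates C2 from C6, the atom that loses its bond to C9. On the right-hand side the group stands on that ring carbon, with C5 and C7 as neighbours and fluorine on C6 across C7.

Only the medium changes; the reaction energies stay electronic and at B3LYP-D3(BJ)/def2-SVP; the structures of reactants and products were optimised once, in the gas phase, and both media use them; lower means further towards the negative; at 1.0 kcal/mol or less apart, two reaction energies are too close to call; either member's reaction energy is a difference between the separate, relaxed molecules of the two sides: right-hand side less left-hand side.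

In the gas phase the methylthio member shows a reaction energy of -49.9 kcal/mol, the hydrogen member one of -53.5 kcal/mol; the two differ by 3.6 kcal/mol, with the hydrogen member the lower.

For the reaction energy in a conductor-like polarizable continuum model of acetonitrile the calculation returns -46.7 kcal/mol for the methylthio member and -49.8 kcal/mol for the hydrogen member: the hydrogen member is lower in reaction energy by 3.1 kcal/mol.

The difference, the hydrogen member's reaction energy less the methylthio member's, is what a formal exchange would cost or give: the hydrogen member's reaction forwards together with the methylthio member's backwards.

The shifts from the gas phase to the conductor-like model of acetonitrile are +3.2 kcal/mol (the methylthio member) and +3.7 kcal/mol (the hydrogen member); the difference between the two changes by 0.5 kcal/mol, from -3.6 kcal/mol to -3.1 kcal/mol.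

For 326 pairs from 245 reactions of the class, a pair's difference changes by a median of 0.3 kcal/mol, against 3.1 kcal/mol for a reaction energy alone, both as sizes; in eight pairs out of ten the change is 0.5 kcal/mol or less; ranking is possible in the gas phase for 247 pairs: in the conductor-like model of acetonitrile the ranking comes out the same in 234, opposite in none, too close to call in 13; this pair was itself counted.

If a further pair from the class is to be judged, take the difference in the conductor-like model of acetonitrile to be its value in the gas phase: within 0.5 kcal/mol of that value eight times out of ten; the lower member stays the lower in 234 of 247 pairs that can be ranked; the 0.3 kcal/mol of a difference compares with 3.1 kcal/mol for a reaction energy on its own: at least double; the 0.5 kcal/mol reflects how the differences scatter, not how accurate the continuum model is.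

In this pair the difference changes by 0.5 kcal/mol, within the rule's 0.5 kcal/mol; the hydrogen member stays the lower member, in the gas phase and in the conductor-like model of acetonitrile.

How often such an estimate holds was counted on some computed cases of the class; for further cases it may hold less often.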